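What happens to the ring in this rearrangement, and how high is the climb?

Let us begin with the drawing: `C=[CH:3][CH2:8][C:5]1(N)C(O)C[NH:4]1>>C=[CH:3][NH:4]CC(O)[C:5](N)=[CH2:8]`. C5 is a ring carbon that carries an amino group and the C8 methylene, and C8 is joined to the vinyl carbon C3. N4 is the ring's secondary nitrogen, bonded to C5, and the ring carbon next to C5 bears a hydroxyl group. The reactant's ring holds four atoms. Across the arrow, N4-C3 forms, C3-C8 breaks, N4-C5 breaks, and C5-C8 rises to a double bond.

Here is what a forecaster with only these structures expected. The forecaster reasoned that the amino group on C5 would make stretching N4-C5 the easiest opening move. It reasoned that N4-C5 should change before N4-C3. The forecaster pictured the alkene then delivering its electrons through C3 and C8 toward C5, with the nitrogen closing onto C3. It concluded that the path would run in two stages, a ring opening and then a reorganization of the bonds. The forecaster argued that the heavy reorganization of the carbon skeleton would come once the ring bond was largely gone, and it expected a central transition state. The forecaster reasoned that breaking a carbon-carbon bond and a carbon-nitrogen bond in this step would be costly, and it guessed a figure for the barrier from that.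

Now we can follow the path itself. The level is B3LYP-D3(BJ)/def2-SVP in the gas phase and the energies are given in electronic energy, unless something else is named; a barrier is counted from the minimum at the reactant end of the path. For how far a bond has changed, the bond orders are of Wiberg's kind, in the IAO basis. Watch N4 with its partners C3 and C5, and C3 with its partner C8: at 1% of the stretch of the path in which the bonds change the electronic energy at B3LYP-D3(BJ)/def2-SVP in the gas phase is 21.0 kcal/mol above the minimum at the reactant end of the path, with N4-C3 at 2.31 Å (bond order 0.07), C3-C8 at 1.51 Å (1.02), N4-C5 at 1.62 Å (0.85).

Where does the transition state lie? The transition state lies at 39% of the stretch of the path in which the bonds change. The blind forecast that the transition state would be central holds: the three forming and breaking bonds have made 43% of their change in bond order at the transition state, on average: by that measure (under 40% early, over 60% late) it is central; where it lies on the way, in per cent of the stretch, is another measure.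

How high is that saddle point? The calculation arrives at a barrier in electronic energy above the minimum at the reactant end of the path at ωB97M-V/def2-TZVP//B3LYP-D3(BJ)/def2-SVP in the gas phase that comes to 66.2 kcal/mol. Beside it stands a barrier in electronic energy above the minimum at the reactant end of the path at B3LYP-D3(BJ)/def2-SVP in the gas phase that comes to 61.3 kcal/mol. The blind forecast of 45.0 kcal/mol for the barrier in electronic energy above the minimum at the reactant end of the path at B3LYP-D3(BJ)/def2-SVP in the gas phase lies 16.3 kcal/mol under the calculated value.

And do the bonds change together or one after the other? Along the path C3-C8 lags behind N4-C5. For the pair of bonds at N4, the blind forecast that N4-C5 would change before N4-C3 along the path stays open: the calculation does not settle it. As for the shape of the path, the forecast that the path would run in two stages does not hold: the path runs in one stage.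

Next look again at C3-C8: at 75% of the stretch of the path in which the bonds change the electronic energy at B3LYP-D3(BJ)/def2-SVP in the gas phase is 35.9 kcal/mol above the minimum at the reactant end of the path, with N4-C3 at 1.47 Å (bond order 0.99), C3-C8 at 2.03 Å (0.32), N4-C5 at 2.51 Å (0.03). At 75% of that stretch the path is not yet at its end: the energy there lies 46.8 kcal/mol above the minimum at the product end of the path. Across the whole step the calculation reports a -10.9 kcal/mol reaction energy in electronic energy between the minima at the two ends of the path at B3LYP-D3(BJ)/def2-SVP in the gas phase.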